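Which groups sit on or next to the reacting atoms in `CC[N+:8](=[CH2:4])[C-:3](C#N)[C:1](CC(C)C)=[O:6]>>CC[N:8]1[CH2:4][O:6][C:1](CC(C)C)=[C:3]1C#N`?

As drawn, from left to right, this step is a ring closure of an acyl azomethine ylide to a 4-oxazoline.

C4 is a methylene end, doubly bonded to N8. N8 bears the positive formal charge and an ethyl group. O6 is the oxygen of the acyl group, doubly bonded to C1, and C1 carries an isobutyl group. C3 bears the negative formal charge and a cyano group.

What stands on each side of the arrow? The left side holds one open-chain molecule, `[CH2:4]=[N+:8](CC)[C-:3](C#N)[C:1](=[O:6])CC(C)C`, whose two opposite formal charges lie on the neighbouring atoms N8 and C3. The right side holds one cyclic molecule, `CCN1COC(CC(C)C)=C1C#N`, which has no formal charges.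

How large is the new ring? It holds five atoms: one nitrogen, one oxygen and three carbons.

Which bond is new on the product side? C4-O6 forms, and it joins the methylene end to the acyl oxygen. This is the one link between two atoms that the reactant lacks.

Which bonds are gone? Every pair of atoms bonded in the reactant stays bonded, and the drawing changes three of these bonds in order. N8-C4 drops to a single bond. C1-O6 drops to a single bond. C3-C1 rises to a double bond.

A reaction energy here is the product side's energy less the reactant side's, taken between the reactant and the product, each at its lowest located minimum; energies, geometries and harmonic frequencies alike come from B3LYP-D3(BJ)/def2-SVP, gas phase; in this class one molecule becomes another.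

This step's reaction energy: -3.2 kcal/mol in electronic energy, -2.3 kcal/mol with zero-point energy; the correction is +0.9 kcal/mol.

The correction is a change in zero-point energy, the energy that every vibration keeps even at absolute zero: no molecule is gained or lost here, so the correction reflects stiffer or softer vibrations, not more or fewer of them.

Whatever the class, over 17,607 computed steps in which one molecule becomes another, the largest with 26 non-hydrogen atoms, the median correction is 0.0 kcal/mol, four in five from -0.9 kcal/mol to +1.9 kcal/mol; for any such step of a class not counted here the rule by the count of molecules lets the electronic reaction energy stand as the estimate; margin 1.9 kcal/mol.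

The 55 steps counted for this class have their median correction at +1.1 kcal/mol, and four in five of the corrections lie between +0.9 kcal/mol and +1.3 kcal/mol; this step's own correction lies at the lower end of that range.

With the class known, add 1.1 kcal/mol to a further step's electronic reaction energy to get the one with zero-point energy, with a margin of 0.2 kcal/mol, and at least four in five of the counted corrections lie that near the median; neither margin says how accurate a reaction energy is at this level: each measures the spread of the correction.

Here the rule by the count of molecules leaves -3.2 kcal/mol as it stands, and the calculation gives -2.3 kcal/mol: a gap of 0.9 kcal/mol, inside that rule's margin of 1.9 kcal/mol.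

The class's rule, worked likewise: -3.2 kcal/mol plus 1.1 kcal/mol gives -2.1 kcal/mol, and that lies 0.2 kcal/mol from the computed -2.3 kcal/mol, inside the class's margin of 0.2 kcal/mol; here the class's rule comes nearer.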